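Start with the groups around the reacting atoms in `Clc1ccc(/[CH:4]=[CH:6]/[CH2:1][B:3]2OCCO2)cc1>>Clc1ccc([C@H:4]([CH:6]=[CH2:1])[B:3]2OCCO2)cc1`. On the left, B3 is bonded to two ring oxygens and to C1, a methylene end. C1 is joined to C6, and C6 is double-bonded to C4, which carries the chlorophenyl ring. On the right, B3 is bonded to C4, next to that same ring, and C1 and C6 now make up a vinyl group. What has to change? B3-C1 breaks and B3-C4 forms, while C1-C6 rises to a double bond and C6-C4 drops to a single bond. The step drawn here, read from left to right, is a 1,3-borotropic shift of an allylboron compound.

How high is the climb? Before you answer, ask what you mean by "the barrier". Which kind of energy do you quote, and which level of theory? Let us fix a convention: barriers are counted from the reactant at its lowest located minimum; unless something else is named they are given in electronic energy, in the gas phase, at ωB97M-V/def2-TZVP//B3LYP-D3(BJ)/def2-SVP.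

Begin with the bare electronic energy: the step has a barrier in electronic energy above the reactant at its lowest located minimum at ωB97M-V/def2-TZVP//B3LYP-D3(BJ)/def2-SVP in the gas phase that comes to 40.5 kcal/mol. Zero-point energy is the vibrational energy that a molecule keeps even in its lowest vibrational state. Put that term in and you reach a barrier in electronic energy with zero-point energy above the reactant at its lowest located minimum at ωB97M-V/def2-TZVP//B3LYP-D3(BJ)/def2-SVP in the gas phase that comes to 39.5 kcal/mol. What about enthalpy? Here you have a barrier in enthalpy above the reactant at its lowest located minimum at ωB97M-V/def2-TZVP//B3LYP-D3(BJ)/def2-SVP in the gas phase that comes to 38.8 kcal/mol. And free energy? The calculation gives a barrier in free energy (harmonic, 1 atm) above the reactant at its lowest located minimum at ωB97M-V/def2-TZVP//B3LYP-D3(BJ)/def2-SVP in the gas phase that comes to 43.9 kcal/mol. Does the standard state matter? Change it and you have a barrier in free energy (harmonic, 1 M) above the reactant at its lowest located minimum at ωB97M-V/def2-TZVP//B3LYP-D3(BJ)/def2-SVP in the gas phase that comes to 43.9 kcal/mol. Now treat the low modes differently, and you get a barrier in free energy (low modes after Grimme, 1 atm) above the reactant at its lowest located minimum at ωB97M-V/def2-TZVP//B3LYP-D3(BJ)/def2-SVP in the gas phase that comes to 41.6 kcal/mol. Change the standard state once more, and the step shows a barrier in free energy (low modes after Grimme, 1 M) above the reactant at its lowest located minimum at ωB97M-V/def2-TZVP//B3LYP-D3(BJ)/def2-SVP in the gas phase that comes to 41.6 kcal/mol.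

So far one level has carried every number. What happens if you keep the geometries and change the level? On the geometries optimised at B3LYP-D3(BJ)/def2-SVP, the saddle point's and those of the minima on both sides, the barrier in electronic energy above the reactant at its lowest located minimum in the gas phase comes to 42.0 kcal/mol at B3LYP-D3(BJ)/def2-SVP, 38.1 kcal/mol at M06-2X/6-31G(d), 37.1 kcal/mol at PBE0-D3(BJ)/def2-SVP and 40.5 kcal/mol at ωB97M-V/def2-TZVP. Now take two of those levels, one at a time, against the level of the geometries. Set against B3LYP-D3(BJ)/def2-SVP, M06-2X/6-31G(d)//B3LYP-D3(BJ)/def2-SVP lowers the barrier, counted from the reactant at its lowest located minimum, by 3.9 kcal/mol, both in electronic energy in the gas phase. Set against B3LYP-D3(BJ)/def2-SVP, PBE0-D3(BJ)/def2-SVP//B3LYP-D3(BJ)/def2-SVP lowers the barrier, counted from the reactant at its lowest located minimum, by 4.9 kcal/mol, both in electronic energy in the gas phase.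

Where does the step lead? The path ends with a reaction energy of 6.1 kcal/mol in electronic energy between the minima at the two ends of the path at B3LYP-D3(BJ)/def2-SVP in the gas phase. The step has a reaction energy of 4.4 kcal/mol in electronic energy between the minima at the two ends of the path at ωB97M-V/def2-TZVP//B3LYP-D3(BJ)/def2-SVP in the gas phase.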